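The forecaster thought of a diene and a dienophile held inside one molecule. Drawn out with its atom labels, the step is `CO/[CH:4]=[CH:9]/CCC/[CH:5]=[C:8](\C(F)(F)F)[CH:2]=[CH2:3]>>CO[C@H:4]1[CH2:3][CH:2]=[C:8](C(F)(F)F)[C@H:5]2CCC[C@@H:9]21`. The step drawn here, read from left to right, is an intramolecular Diels-Alder reaction.

The open chain carries a conjugated unit that runs C3, C2, C8, C5, with the trifluoromethyl group on C8. At the other end of the chain sits the double bond C4-C9, with the methoxy group on C4. Three methylene groups link C9 to C5. Two bonds form, C3-C4 and C5-C9. C4-C9 drops to a single bond, C3-C2 drops to a single bond, and C8-C5 drops to a single bond, while C2-C8 rises to a double bond. The product as drawn has a six-membered ring fused to a five-membered ring. The path taken up here is the trans one: at its saddle point the ring fusion is trans.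

The forecaster reasoned that the methoxy group would enrich the C4-C9 double bond in electrons and make C9 its nucleophilic end. It reasoned that the trifluoromethyl group would drain the diene and leave C5 as its most electrophilic site. The forecaster concluded that C9 and C5 would be the best match. It expected the short tether to bring these same two atoms together as well. So C5-C9 should be short at the transition state, and C3-C4 should stay long. For the barrier, the forecaster thought of the entropy that a thermal ring closure has to pay even inside one molecule. It expected the trans approach to force the tether into an awkward arrangement, and that both costs would show up in the free energy barrier. The forecaster judged bond formation by its average over both bonds, and it concluded that the transition state would be central.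

The calculation locates a saddle point with a single imaginary frequency of 493i cm-1. The path runs in one stage. Within that motion, of the stretching of the two forming bonds in the imaginary mode, C3-C4 makes up 49%. Of the stretching of the two forming bonds in the imaginary mode, C5-C9 makes up 51%.

Now to the two pairs of atoms, both of them unbonded in the open chain. C3 is a terminal methylene carbon and C4 bears the methoxy group. The optimised structure has C3-C4 measuring 2.36 Å at the transition state. The forecast of 2.50 Å for C3-C4 came out 0.14 Å too long, which counts as a hit. C5 and C9 are the two ends of the tether. Here the structure has C5-C9 measuring 2.10 Å. The forecast of 2.05 Å for C5-C9 came out 0.05 Å too short, which counts as a hit. For scale, the product has C3-C4 measuring 1.54 Å at the product end of the path and C5-C9 measuring 1.53 Å.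

Next comes the height of the climb. Unless something else is named, an energy here is a free energy (harmonic, 1 M) at ωB97X-D/def2-TZVP on geometries from B3LYP-D3(BJ)/def2-SVP in the gas phase, and a barrier is counted from the minimum at the reactant end of the path. For this molecule the calculation puts the climb at a 31.2 kcal/mol barrier in free energy (harmonic, 1 M) above the minimum at the reactant end of the path at ωB97X-D/def2-TZVP//B3LYP-D3(BJ)/def2-SVP in the gas phase. The blind forecast of 27.0 kcal/mol for the barrier in free energy (harmonic, 1 M) above the minimum at the reactant end of the path at ωB97X-D/def2-TZVP//B3LYP-D3(BJ)/def2-SVP in the gas phase came out 4.2 kcal/mol too low. For the whole step there is a reaction energy of -30.0 kcal/mol in free energy (harmonic, 1 M) between the minima at the two ends of the path at ωB97X-D/def2-TZVP//B3LYP-D3(BJ)/def2-SVP in the gas phase.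

The last question is where along the path the saddle point lies, and for that the bonds themselves have to be read. Charges are IAO charges and bond orders are Wiberg bond orders in the IAO basis, at B3LYP-D3(BJ)/def2-SVP. The two new bonds show a bond order of 0.31 for C3-C4 at the transition state and a bond order of 0.43 for C5-C9. Around the old conjugated unit, the structure shows a bond order of 1.33 for C2-C8, a bond order of 1.55 for C3-C2 and a bond order of 1.38 for C8-C5. The double bond bearing the methoxy group shows a bond order of 1.40 for C4-C9. C3-C4 has covered 32% of the way to its product bond order, and C5-C9 has covered 44% of the way to its product bond order. The pair of new bonds has a synchronicity of 0.84 at the transition state. The two forming bonds have made 38% of their change in bond order on average at the transition state. The blind forecast that the transition state would be central does not hold: the transition state is early.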